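`C[CH:1](O)/[N:8]=[C:3](/N)[OH:6]`

I start with the ring. Six atoms carry the change: C1, H1, H6, O6, C3 and N8, and at the saddle point these reacting atoms form a ring of six. I trace it once round to be sure. H1 sits on C1. C1 is bonded to N8. N8 is bonded to C3. C3 carries O6, and O6 carries H6. The gap in the circle lies between H6 and H1.

The starting structure is `C[CH:1](O)/[N:8]=[C:3](/N)[OH:6]`. C1 also holds a methyl group and a hydroxyl group. C3 also holds an amino group. None of these three takes part in the change.

Now the bonds, one at a time. C1-H1 breaks. O6-H6 breaks. H6-H1 forms, and that pair of atoms leaves as `[H][H]`. What remains must rearrange its double bonds. C1-N8 rises to a double bond. C3-N8 drops to a single bond. C3-O6 rises to a double bond. I write down what is left: `C/[C:1](O)=[N:8]\[C:3](N)=[O:6]`. Three bonds made or broken as drawn, three bonds changing order, all within one circle of atoms. I commit to that and go on.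

The geometries come from B3LYP-D3(BJ)/def2-SVP: the saddle point and the minima on both sides of it. The other levels are single points on those same structures. How high is the barrier there? How much does the number move when the level changes while the structures stay? And does each level move it the same way?

I need a convention before any energy: barriers are counted from the minimum at the reactant end of the path; unless something else is named they are given in electronic energy, in the gas phase, at B3LYP-D3(BJ)/def2-SVP.

I take the shifts ahead of the barriers, starting with the level closest in name to the one that gave the geometries. The calculation gives a shift for it: set against B3LYP-D3(BJ)/def2-SVP, B3LYP/def2-SVP//B3LYP-D3(BJ)/def2-SVP raises the barrier, counted from the minimum at the reactant end of the path, by 1.6 kcal/mol, both in electronic energy in the gas phase. Next I change to a level with another name and another basis set, and set against B3LYP-D3(BJ)/def2-SVP, M06-2X/def2-TZVP//B3LYP-D3(BJ)/def2-SVP raises the barrier, counted from the minimum at the reactant end of the path, by 9.4 kcal/mol, both in electronic energy in the gas phase. One level remains, and for it set against B3LYP-D3(BJ)/def2-SVP, ωB97M-V/def2-TZVP//B3LYP-D3(BJ)/def2-SVP raises the barrier, counted from the minimum at the reactant end of the path, by 7.6 kcal/mol, both in electronic energy in the gas phase.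

Now the barriers themselves, in the same order of levels. As the calculation has it, keeping the structures of the saddle point and of the minima on both sides as B3LYP-D3(BJ)/def2-SVP gave them, the barrier in electronic energy above the minimum at the reactant end of the path in the gas phase is 29.6 kcal/mol at B3LYP-D3(BJ)/def2-SVP, 31.3 kcal/mol at B3LYP/def2-SVP, 39.0 kcal/mol at M06-2X/def2-TZVP and 37.2 kcal/mol at ωB97M-V/def2-TZVP.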